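Across `Cc1ccc([C@@H:1]([CH2:6][SiH2:4]C)[F:9])cc1>>C[SiH2:4][F:9].Cc1ccc([CH:1]=[CH2:6])cc1`, one bond has to be made, Si4-F9, and two have to be broken, Si4-C6 and C1-F9. C6-C1 rises to a double bond. The step drawn here, read from left to right, is a four-centre beta-elimination of a 2-substituted ethylsilane. On the left, C1 carries the fluorine F9 and the methyl-substituted benzene ring, and the methylene carbon C6 links C1 to the silicon atom Si4, which bears a methyl group and two hydrogens. On the right stand two separate molecules: a silane with F9 on Si4, and an alkene with C1 and C6 as its two doubly bonded carbons.

The saddle point between these two sides and the minima on both sides of it were optimised at B3LYP-D3(BJ)/def2-SVP. Energies at B3LYP-D3(BJ)/def2-TZVP, M06-2X/6-311+G(d,p) and ωB97M-V/def2-TZVP are single points on those structures. How high is the barrier of this step at each of the four levels? How far does the number differ from one level to another? And what is the reaction energy at each?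

The setting, unless another is named: electronic energy, B3LYP-D3(BJ)/def2-SVP, the gas phase, with a barrier measured from the reactant at its lowest located minimum.

What does a change of basis set alone do to the barrier? In electronic energy in the gas phase, the change from B3LYP-D3(BJ)/def2-SVP to B3LYP-D3(BJ)/def2-TZVP//B3LYP-D3(BJ)/def2-SVP lowers the barrier, counted from the reactant at its lowest located minimum, by 4.5 kcal/mol. The next level replaces both functional and basis set. In electronic energy in the gas phase, the change from B3LYP-D3(BJ)/def2-SVP to M06-2X/6-311+G(d,p)//B3LYP-D3(BJ)/def2-SVP raises the barrier, counted from the reactant at its lowest located minimum, by 5.4 kcal/mol. The remaining level also replaces both. In electronic energy in the gas phase, the change from B3LYP-D3(BJ)/def2-SVP to ωB97M-V/def2-TZVP//B3LYP-D3(BJ)/def2-SVP lowers the barrier, counted from the reactant at its lowest located minimum, by 1.3 kcal/mol.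

Now the barriers themselves, beginning from the level of the optimisation. The calculation there gives a 31.3 kcal/mol barrier at B3LYP-D3(BJ)/def2-SVP in the gas phase, in electronic energy, above the reactant at its lowest located minimum. The basis-set change leads to a 26.8 kcal/mol barrier at B3LYP-D3(BJ)/def2-TZVP//B3LYP-D3(BJ)/def2-SVP in the gas phase, in electronic energy, above the reactant at its lowest located minimum. For the same saddle point, the third level yields a 36.7 kcal/mol barrier at M06-2X/6-311+G(d,p)//B3LYP-D3(BJ)/def2-SVP in the gas phase, in electronic energy, above the reactant at its lowest located minimum. The fourth level yields a 30.0 kcal/mol barrier at ωB97M-V/def2-TZVP//B3LYP-D3(BJ)/def2-SVP in the gas phase, in electronic energy, above the reactant at its lowest located minimum.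

The two sides of the step remain to be compared, in the same sequence of levels. The optimisation level gives a reaction energy of -11.3 kcal/mol at B3LYP-D3(BJ)/def2-SVP in the gas phase, in electronic energy, between the separate, relaxed molecules of the two sides. Next stands a reaction energy of -20.2 kcal/mol at B3LYP-D3(BJ)/def2-TZVP//B3LYP-D3(BJ)/def2-SVP in the gas phase, in electronic energy, between the separate, relaxed molecules of the two sides. The third entry is a reaction energy of -11.0 kcal/mol at M06-2X/6-311+G(d,p)//B3LYP-D3(BJ)/def2-SVP in the gas phase, in electronic energy, between the separate, relaxed molecules of the two sides. The fourth entry is a reaction energy of -15.9 kcal/mol at ωB97M-V/def2-TZVP//B3LYP-D3(BJ)/def2-SVP in the gas phase, in electronic energy, between the separate, relaxed molecules of the two sides.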